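`C[C@@:9]1(c2ccccc2F)[CH:2]=[CH:5][O:7]1>>C/[C:9](c1ccccc1F)=[CH:2]/[CH:5]=[O:7]`

`C[C@@:9]1(C(F)F)[CH:2]=[CH:5][O:7]1>>C/[C:9](C(F)F)=[CH:2]/[CH:5]=[O:7]`

Taken from left to right as drawn, the one reaction is a four-electron ring opening of a 2H-oxete and so is the other.

Both reactions share the same four reacting atoms, C9, C2, C5 and O7, and each has one molecule on the left-hand side and one on the right-hand side. On the left-hand side these atoms form a four-membered ring. On the right-hand side they form an open chain in the order C9, C2, C5, O7, with O7 as the oxygen of an aldehyde group on C5. The ring bond O7-C9 breaks, and no new pair of atoms becomes bonded. C2-C9 rises to a double bond, and O7-C5 rises to a double bond. C5-C2 drops to a single bond. The one group that is changed stands on C9. The 2-fluorophenyl member carries there a benzene ring, joined through one ring carbon, with a fluorine atom on the adjacent ring carbon. The difluoromethyl member carries there a carbon atom that bears two fluorine atoms and one hydrogen atom. In each member the group sits directly on C9, an atom whose bonds change, on both sides of the reaction.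

Neither the kind of energy nor the medium changes: each number is an electronic reaction energy in the gas phase; two reaction energies within 1.0 kcal/mol of each other are too close to call; otherwise the more negative one is named as the lower; the structures of reactants and products were optimised once, at B3LYP-D3(BJ)/def2-SVP, and both levels use them; one definition serves both members: right-hand side less left-hand side, taken between the reactant and the product, each at its lowest located minimum.

The 2-fluorophenyl member has a reaction energy of -24.0 kcal/mol at M06-2X/def2-TZVP, the difluoromethyl member one of -19.1 kcal/mol; the difference comes to 4.9 kcal/mol, and the lower value belongs to the 2-fluorophenyl member.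

The reaction energies at ωB97M-V/def2-TZVP are -23.5 kcal/mol (the 2-fluorophenyl member) and -19.4 kcal/mol (the difluoromethyl member): a difference of 4.1 kcal/mol, and the 2-fluorophenyl member lies lower.

The difference, the difluoromethyl member's reaction energy less the 2-fluorophenyl member's, is what a formal exchange would cost or give: the difluoromethyl member's reaction forwards together with the 2-fluorophenyl member's backwards.

The 2-fluorophenyl member's reaction energy shifts by +0.5 kcal/mol between M06-2X/def2-TZVP and ωB97M-V/def2-TZVP; the difluoromethyl member's shifts by -0.3 kcal/mol: the difference goes from +4.9 kcal/mol to +4.1 kcal/mol, a change of 0.8 kcal/mol.

For this class the count runs over 368 pairs, which draw on 264 reactions: a reaction energy shifts by 0.3 kcal/mol in the median, a difference by 0.4 kcal/mol (sizes only); eight in ten differences change by 0.8 kcal/mol at most; a lower member can be named at M06-2X/def2-TZVP in 296 pairs: at ωB97M-V/def2-TZVP the same member is lower in 280, the other in none, and the call is too close in 16; that count includes this pair.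

On a further pair from this class, carry the difference at M06-2X/def2-TZVP over unchanged; eight times out of ten the difference at ωB97M-V/def2-TZVP lies within 0.8 kcal/mol of that; of the 296 ranked pairs the ranking survives in 280; here the difference is no steadier than a single reaction energy, whose median shift is 0.3 kcal/mol against 0.4 kcal/mol; agreement between the two settings is counted; the accuracy of either level is a separate matter.

This pair: a change of 0.8 kcal/mol in the difference, within the 0.8 kcal/mol that covers eight pairs in ten; the 2-fluorophenyl member stays the lower member, at M06-2X/def2-TZVP and at ωB97M-V/def2-TZVP.

How often such an estimate holds was counted on some computed cases of the class; for further cases it may hold less often.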